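The question is what barrier the step `N[C:6](=O)[NH:9][C:1](O)=[CH2:5]>>[H]/[N:9]=[C:1](\O)[CH2:5][C:6](N)=O` has at two levels of calculation, where it stands among its class, and what allowance that gives for a next step of the class. The bond C6-C5 has to be made and the bond N9-C6 has to be broken. A class means here the same pattern of bonds that form, break or change their order, between the same elements; its members are steps of two public data sets, computed anew.

The reactant is an open chain with no ring, and its spine runs from C5 through C1 and N9 to C6. C5 is a terminal methylene carbon, with two hydrogens and a double bond to C1. C1 carries a hydroxyl group and a single bond to N9. N9 is a nitrogen with one hydrogen, and it links C1 to C6. C6 is a carbonyl carbon: it bears a doubly bonded oxygen and an amino group, and with N9 it completes a urea unit. The reacting atoms are therefore C1, C5, C6 and N9, and the hydroxyl group on C1 stands outside the bonds that change. The oxygen and the amino group on C6 stand outside them as well.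

In the step, C6 passes from N9 to C5, taking its oxygen and its amino group with it. At the saddle point the reacting atoms form a ring of four atoms. The product is again an open chain, and its new bond is C6-C5, which leaves C5 as a methylene carbon between C1 and C6. N9-C1 rises to a double bond and C1-C5 drops to a single bond, so N9 now bears its hydrogen and a double bond to C1, which keeps its hydroxyl group.

Both barriers are electronic energies in the gas phase, counted from the minimum at the reactant end of the path, on geometries from B3LYP-D3(BJ)/def2-SVP. Between M06-2X/def2-TZVP and ωB97M-V/def2-TZVP this step's barrier moves by -2.0 kcal/mol: from 58.9 kcal/mol to 56.9 kcal/mol. The class's own record, 196 steps computed alike: a median move of -1.6 kcal/mol, eight of ten from -2.2 kcal/mol to 0.0 kcal/mol: this step lies inside that span. The barrier at M06-2X/def2-TZVP with the class's median added came within 1.6 kcal/mol of the barrier at ωB97M-V/def2-TZVP in eight of ten or more of these steps: allow for as much on a next step of the class. This step's own sum, 57.3 kcal/mol, misses its barrier at ωB97M-V/def2-TZVP by 0.4 kcal/mol: within the allowance; without the median added the miss is 2.0 kcal/mol; this step is itself among the 196 steps counted.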